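Start with the bonds you have to make and break between the labelled atoms, and read them off the drawing: `Br[c:5]1[cH:8][cH:7]o[cH:2]1.c1ccc([C:6](c2ccccc2)=[S:1])cc1>>Br[C:5]1=[CH:8][C@H:7]2O[C@@H:2]1[C:6](c1ccccc1)(c1ccccc1)[S:1]2`. As drawn, from left to right, this step is a hetero-Diels-Alder reaction of a diene with a thiocarbonyl compound. What are the two molecules on the left? The diene is `Br[c:5]1[cH:8][cH:7]o[cH:2]1`, a furan: a five-membered ring of one oxygen and the carbons C2, C5, C8 and C7, with bromine on C5. C2 and C7 are the two carbons bonded to the ring oxygen. Its partner is `[S:1]=[C:6](c1ccccc1)c1ccccc1`, thiobenzophenone, in which C6 carries two phenyl rings and a double bond to S1. And the right-hand side? There you find one molecule, `Br[C:5]1=[CH:8][C@H:7]2O[C@@H:2]1[C:6](c1ccccc1)(c1ccccc1)[S:1]2`, a bridged bicyclic compound. Which bonds are new? Two: C2-C6, between two carbons, and C7-S1, between carbon and sulfur. Which are gone? You find no pair of bonded atoms on the left that loses its connection; among the old bonds, the change is one of order. C6-S1 drops to a single bond. C2-C5 and C8-C7 each drop to a single bond, and C5-C8 rises to a double bond. What stands at the reacting atoms? C2 has a hydrogen and, as its ring neighbour, the bromine-bearing C5. C7 has a hydrogen and, as its ring neighbour, C8, which has a hydrogen of its own. The oxygen now bridges C2 and C7, and the new six-membered ring consists of C2, C5, C8, C7, S1 and C6.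

All energies are electronic energies in the gas phase; a reaction energy is the difference between the separate, relaxed molecules of the two sides; one set of geometries, optimised at B3LYP-D3(BJ)/def2-SVP, serves both levels. This step's reaction energy is 10.3 kcal/mol at B3LYP/def2-SVP and -4.7 kcal/mol at B3LYP-D3(BJ)/def2-SVP: the reaction energy shifts by -15.0 kcal/mol; the two levels give the reaction energy opposite signs. For this class (160 counted steps), the shift has a median of -11.5 kcal/mol, eight of ten from -14.2 kcal/mol to -7.9 kcal/mol; this step, one of those counted, lies under that span. With a further step of this class in hand, its reaction energy at B3LYP/def2-SVP less 11.5 kcal/mol stands for the one at B3LYP-D3(BJ)/def2-SVP; 3.6 kcal/mol is the margin, that span's farthest reach from its median; the margin tells how well the one level can stand in for the other in this class, not how accurate either is. For this step the rule yields 10.3 kcal/mol less 11.5 kcal/mol, that is -1.2 kcal/mol; the value computed at B3LYP-D3(BJ)/def2-SVP is -4.7 kcal/mol; the difference, 3.5 kcal/mol, is inside the margin; if the 11.5 kcal/mol is left out, the gap comes to 15.0 kcal/mol; a step beyond the span's end nearer the median can still lie inside the margin, which is the span's longer side.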